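The case turns on which groups stand at the ends of the two reacting units. In `Fc1cccc([N:1]=[N+:2]=[N-:3])c1` the nitrogen N1 carries the meta-fluorophenyl ring, and N3 is a bare terminal nitrogen. In `CS(=O)(=O)[C:8](C)=[CH2:6]` the alkene carbon C8 bears a methyl group and a methylsulfonyl group, and C6 is a methylene end. From the drawing alone, each nitrogen end could meet either carbon end.

A ring of five atoms can therefore close in two ways, and each way forms two new bonds. The substituted carbon at terminal nitrogen path, `Fc1cccc([N:1]=[N+:2]=[N-:3])c1.CS(=O)(=O)[C:8](C)=[CH2:6]>>CS(=O)(=O)[C@@:8]1(C)[N:3]=[N:2][N:1](c2cccc(F)c2)[CH2:6]1`, forms N1-C6 and N3-C8, which places the sulfonyl-bearing carbon next to the bare nitrogen. The substituted carbon at substituted nitrogen path, `Fc1cccc([N:1]=[N+:2]=[N-:3])c1.CS(=O)(=O)[C:8](C)=[CH2:6]>>CS(=O)(=O)[C@:8]1(C)[N:1](c2cccc(F)c2)[N:2]=[N:3][CH2:6]1`, forms N1-C8 and N3-C6, which joins the two substituted ends directly.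

The forecaster reasoned that the sulfonyl group would make the alkene a good electron acceptor. It reasoned that the filled orbital of the azide would meet the empty orbital of the alkene, with the largest coefficients on N1 and C6. The forecaster expected that this match would pair N1 with C6 and N3 with C8. The forecaster argued that bringing C8 to N1 would stack the substituted ends of both partners onto one forming bond. It expected the aryl ring to twist away from the sulfonyl and methyl groups, which would cost conjugation. The forecaster expected that the substituted carbon at terminal nitrogen path would have the lower barrier.

The setting, unless another is named: electronic energy, ωB97M-V/def2-TZVP//B3LYP-D3(BJ)/def2-SVP, the gas phase, with a barrier measured from the separated molecules. On the two barriers, the blind forecast that the substituted carbon at terminal nitrogen path would have the lower barrier does not hold: the barrier in electronic energy above the separated molecules at ωB97M-V/def2-TZVP//B3LYP-D3(BJ)/def2-SVP in the gas phase on the substituted carbon at substituted nitrogen path, 18.4 kcal/mol, and that on the substituted carbon at terminal nitrogen path, 18.2 kcal/mol, are about the same. In the calculation, the barrier in electronic energy above the separated molecules at ωB97M-V/def2-TZVP//B3LYP-D3(BJ)/def2-SVP in the gas phase of the substituted carbon at terminal nitrogen path and that of the substituted carbon at substituted nitrogen path lie 0.2 kcal/mol apart, which counts as about the same. The substituted carbon at terminal nitrogen path and the substituted carbon at substituted nitrogen path lie too close to name a winner.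

The two saddle points come next, each with its reacting atoms in a ring of five. Bond orders are Wiberg bond orders in the IAO basis and charges are IAO charges, at B3LYP-D3(BJ)/def2-SVP. The first saddle point shows lengths of 2.13 Å for N1-C6 and 2.20 Å for N3-C8 at the transition state of the substituted carbon at terminal nitrogen path. N1-C6 and N3-C8 are about equally far along at the transition state of the substituted carbon at terminal nitrogen path. The second saddle point has lengths of 2.17 Å for N1-C8 and 1.99 Å for N3-C6 at the transition state of the substituted carbon at substituted nitrogen path. The transition state is early in both paths.

The charges allow a direct comparison atom by atom. At the aryl-bearing nitrogen, the charge on N1 at the transition state of the substituted carbon at terminal nitrogen path, -0.15 e, is more positive than that at the transition state of the substituted carbon at substituted nitrogen path, -0.18 e. At the terminal nitrogen, the charge on N3 at the transition state of the substituted carbon at terminal nitrogen path, -0.17 e, is more negative than that at the transition state of the substituted carbon at substituted nitrogen path, -0.14 e. For the two carbons, the first saddle point shows C6 with a charge of -0.23 e at the transition state of the substituted carbon at terminal nitrogen path beside C8 with a charge of -0.21 e. The second saddle point shows C8 with a charge of -0.17 e at the transition state of the substituted carbon at substituted nitrogen path beside C6 with a charge of -0.28 e.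

Beyond the saddle points stand the two ring products, `C[C@@]1(S(C)(=O)=O)CN(c2cccc(F)c2)N=N1` and `C[C@]1(S(C)(=O)=O)CN=NN1c1cccc(F)c1`. For these, the reaction energy in electronic energy between the separate, relaxed molecules of the two sides at ωB97M-V/def2-TZVP//B3LYP-D3(BJ)/def2-SVP in the gas phase on the substituted carbon at substituted nitrogen path, -30.0 kcal/mol, is higher than that on the substituted carbon at terminal nitrogen path, -32.7 kcal/mol. One further comparison concerns the barriers themselves: the barrier in electronic energy above the separated molecules at B3LYP-D3(BJ)/def2-SVP in the gas phase on the substituted carbon at terminal nitrogen path, 11.5 kcal/mol, is higher than that on the substituted carbon at substituted nitrogen path, 10.1 kcal/mol.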